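How high a barrier separates these two partners from their product? Here is the step on the board: `CC1(C)[C@H]2CC[C@@H]([C@@]3(C1)[C@H]2CC([C@H]3C[C@H]1C([C:3]([C@@]23[C@H](CC[C@@H]([C@@H]21)C(C)(C)C3)C)=[CH2:1])=O)=O)C.C[CH:5]C>>C1C([C@@H](C[C@H]2C([C:3]([CH2:1][CH:5](C)C)[C@]34[C@@H]2[C@H](CC[C@@H]3C)C(C)(C4)C)=O)[C@]23[C@@H]1[C@H](CC[C@@H]2C)C(C)(C)C3)=O`. What happens here is an addition of a carbon radical at the methylene carbon of an alkene that bears a carbonyl group.

Begin with the labels, as you would with any drawn step. C5 is the radical carbon of the isopropyl radical, and it carries two methyl groups and one hydrogen. C1 is the methylene carbon of the substrate, with two hydrogens and a double bond to C3. What sits on C3? It is a ring atom with no hydrogen, flanked by a ketone carbonyl carbon and a quaternary ring carbon.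

Now, which bonds have to change? C1-C5 forms. No bond breaks as drawn. C1-C3 becomes a single bond, and in the product C3 carries the unpaired electron, right beside that carbonyl carbon.

So you have two open questions about geometry. How far apart are C1 and C5 at the transition state, and how much has the double bond stretched there? For the new bond, the computation shows a C1-C5 separation of 2.42 Å in the transition structure and a C1-C5 distance of 1.55 Å in the path's last minimum. For the old double bond, the optimised structures have C1-C3 measuring 1.33 Å at the start of the path, a C1-C3 distance of 1.34 Å at the saddle and a C1-C3 distance of 1.49 Å at the end of the path.

Now we can turn to the energies. Before you read them, note that gas-phase electronic energy is meant, measured from the complex of both partners. The origin of both geometries and energies is the neural network potential OrbMol v2. So how high is the climb? This step has a barrier that comes to 4.8 kcal/mol. And where does the step finish? For the whole step, the calculation returns a reaction energy of -29.7 kcal/mol between the path's two minima. The barrier starts from one conformer and arrangement of the partners, and a lower one may exist. The potential stands in for ωB97M-V in def2-TZVPD.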